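`c1ccc(C/[CH:2]=[CH:5]/[O:4][CH2:1][CH:6]=[CH2:8])cc1`

Six atoms carry every change in this step: C2, C5, O4, C1, C6 and C8. In the reactant `c1ccc(C/[CH:2]=[CH:5]/[O:4][CH2:1][CH:6]=[CH2:8])cc1` they stand in an open chain, C2 joined to C5 by a double bond, C5 to O4, O4 to C1, C1 to C6, and C6 to C8 by a second double bond. The two ends of the chain, C2 and C8, are not bonded. In the product `c1ccc(C[C@@H:2]([CH2:8][CH:6]=[CH2:1])[CH:5]=[O:4])cc1` they are. So C2-C8 forms and O4-C1 breaks. Around them, C5-O4 rises to a double bond, C1-C6 rises to a double bond, C2-C5 drops to a single bond and C6-C8 drops to a single bond. An allyl vinyl ether turns into an aldehyde with a terminal alkene, and C2 becomes a stereocentre that bears the benzyl group.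

What does the saddle point look like? In the optimised structure the reacting atoms form a ring of six atoms, in chair shape.

How high is it, and counted from where? A number means nothing until its convention is fixed: the level is B3LYP-D3(BJ)/def2-SVP in the gas phase and the energies are given in electronic energy, unless something else is named; a barrier is counted from the reactant at its lowest located minimum. The search for the saddle point yields a barrier of 26.1 kcal/mol in electronic energy above the reactant at its lowest located minimum at B3LYP-D3(BJ)/def2-SVP in the gas phase. Across the step the calculation finds a reaction energy of -18.3 kcal/mol in electronic energy between the separate, relaxed molecules of the two sides at B3LYP-D3(BJ)/def2-SVP in the gas phase.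

Is that figure a property of the molecule or of the method chosen? What has to be known is what other levels give as single points on the same optimised structures.

Begin with the neighbouring name. There the result is a barrier of 31.2 kcal/mol in electronic energy above the reactant at its lowest located minimum at B3LYP/def2-SVP//B3LYP-D3(BJ)/def2-SVP in the gas phase. As for the difference, set against B3LYP-D3(BJ)/def2-SVP, B3LYP/def2-SVP//B3LYP-D3(BJ)/def2-SVP raises the barrier, counted from the reactant at its lowest located minimum, by 5.1 kcal/mol, both in electronic energy in the gas phase.

Next, the two levels that share the name of another functional, one basis set after the other. The single points come to a barrier of 31.4 kcal/mol in electronic energy above the reactant at its lowest located minimum at M06-2X/6-311+G(d,p)//B3LYP-D3(BJ)/def2-SVP in the gas phase. For the shift, set against B3LYP-D3(BJ)/def2-SVP, M06-2X/6-311+G(d,p)//B3LYP-D3(BJ)/def2-SVP raises the barrier, counted from the reactant at its lowest located minimum, by 5.3 kcal/mol, both in electronic energy in the gas phase. The second of this pair has a barrier of 32.6 kcal/mol in electronic energy above the reactant at its lowest located minimum at M06-2X/def2-TZVP//B3LYP-D3(BJ)/def2-SVP in the gas phase. Here, set against B3LYP-D3(BJ)/def2-SVP, M06-2X/def2-TZVP//B3LYP-D3(BJ)/def2-SVP raises the barrier, counted from the reactant at its lowest located minimum, by 6.5 kcal/mol, both in electronic energy in the gas phase.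

What of the remaining pair? Set against B3LYP-D3(BJ)/def2-SVP, ωB97X-D/6-311+G(d,p)//B3LYP-D3(BJ)/def2-SVP raises the barrier, counted from the reactant at its lowest located minimum, by 4.6 kcal/mol, both in electronic energy in the gas phase. Finally, set against B3LYP-D3(BJ)/def2-SVP, ωB97X-D/def2-TZVP//B3LYP-D3(BJ)/def2-SVP raises the barrier, counted from the reactant at its lowest located minimum, by 5.8 kcal/mol, both in electronic energy in the gas phase.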